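The question is how high the barrier of this step stands at each level of theory when every level works on the same optimised structures, and how far the number differs from level to level.

In `CC(=O)N(C)[C:1]1=[C:4](C#N)[C:10](=[O:3])[C:6](=[O:8])[O:9]1>>CC(=O)N(C)[C:1]([C:4](C#N)=[C:10]=[O:3])=[O:9].[C-:6]#[O+:8]`, the bonds to be broken are O9-C6 and C6-C10, and the drawing shows no new bond between atoms that were unconnected in the reactant. As drawn, from left to right, this step is a loss of carbon monoxide from a furan-2,3-dione to an alpha-oxoketene.

The ring of the reactant has five atoms: C1, C4, C10, C6 and O9. C6 stands between C10 and O9 and carries O8, so both bonds to be broken end on the same carbon. C6 leaves with O8 as carbon monoxide, drawn with a triple bond between them. The other product is an open chain. O9-C1 rises to a double bond, C10-C4 rises to a double bond, and C4-C1 drops to a single bond. C4 keeps its cyano group, and C1 keeps the nitrogen with its acetyl and methyl groups.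

How high is the saddle point above the reactant, how large is the reaction energy, and how far do these numbers differ between levels? The saddle point and the minima on both sides were optimised at B3LYP-D3(BJ)/def2-SVP, and every other level is a single point on those structures.

The level is B3LYP-D3(BJ)/def2-SVP in the gas phase, the energies are given in electronic energy and a barrier is counted from the reactant at its lowest located minimum, unless something else is named. On this footing the calculation finds a barrier of 27.2 kcal/mol at B3LYP-D3(BJ)/def2-SVP in the gas phase, in electronic energy, above the reactant at its lowest located minimum. The step also carries a 21.3 kcal/mol reaction energy at B3LYP-D3(BJ)/def2-SVP in the gas phase, in electronic energy, between the separate, relaxed molecules of the two sides.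

The first single point keeps the functional of the optimisation and changes the basis set. It yields a barrier of 25.6 kcal/mol at B3LYP-D3(BJ)/6-31G(d)//B3LYP-D3(BJ)/def2-SVP in the gas phase, in electronic energy, above the reactant at its lowest located minimum. For the two sides of the step it yields a 20.9 kcal/mol reaction energy at B3LYP-D3(BJ)/6-31G(d)//B3LYP-D3(BJ)/def2-SVP in the gas phase, in electronic energy, between the separate, relaxed molecules of the two sides. In electronic energy in the gas phase, the change from B3LYP-D3(BJ)/def2-SVP to B3LYP-D3(BJ)/6-31G(d)//B3LYP-D3(BJ)/def2-SVP lowers the barrier, counted from the reactant at its lowest located minimum, by 1.6 kcal/mol.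

The two remaining levels have different functionals and share one basis set, which is a different one from that of the optimisation. Taking them in turn, the saddle point has a barrier of 25.5 kcal/mol at M06-2X/def2-TZVP//B3LYP-D3(BJ)/def2-SVP in the gas phase, in electronic energy, above the reactant at its lowest located minimum, and the two sides of the step have a 12.7 kcal/mol reaction energy at M06-2X/def2-TZVP//B3LYP-D3(BJ)/def2-SVP in the gas phase, in electronic energy, between the separate, relaxed molecules of the two sides. In electronic energy in the gas phase, the change from B3LYP-D3(BJ)/def2-SVP to M06-2X/def2-TZVP//B3LYP-D3(BJ)/def2-SVP lowers the barrier, counted from the reactant at its lowest located minimum, by 1.7 kcal/mol.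

The same structures then yield a barrier of 30.7 kcal/mol at PBE0-D3(BJ)/def2-TZVP//B3LYP-D3(BJ)/def2-SVP in the gas phase, in electronic energy, above the reactant at its lowest located minimum, and the two sides of the step have a 23.7 kcal/mol reaction energy at PBE0-D3(BJ)/def2-TZVP//B3LYP-D3(BJ)/def2-SVP in the gas phase, in electronic energy, between the separate, relaxed molecules of the two sides. In electronic energy in the gas phase, the change from B3LYP-D3(BJ)/def2-SVP to PBE0-D3(BJ)/def2-TZVP//B3LYP-D3(BJ)/def2-SVP raises the barrier, counted from the reactant at its lowest located minimum, by 3.5 kcal/mol.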